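On seeing the two structures, the forecaster thought of a carbene-like insertion: the carbon of carbon monoxide would push into the carbon-nitrogen bond of the formyl compound. Partner A is `[C-:3]#[O+:2]`, which bears O2 and C3, and partner B is `O=[CH:4][NH:6]O`, which bears C4 and N6. Partner A is a two-atom molecule, with C3 triple-bonded to O2, a formal negative charge on C3 and a formal positive charge on O2. In partner B the formyl carbon C4 is joined to N6, and N6 carries a hydrogen and a hydroxyl group. Neither molecule contains a ring as drawn. Two bonds form, C3-C4 and N6-C3, and one breaks, N6-C4. In the product C3 sits between the formyl carbon and the nitrogen, and it carries O2 as a carbonyl oxygen. The bonds that form and break all link C3, C4 and N6, so these three atoms make up a three-membered ring of changing bonds, and O2 stays outside it.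

The forecaster pictured the lone pair on C3 reaching for the electrophilic carbon C4. It pictured the lone pair of N6 feeding the empty orbital of C3 as N6-C4 stretched. Nothing in the structures should make this easy. The forecaster reasoned that conjugation with the formyl group would strengthen N6-C4. It argued that the hydroxyl group on N6 would make that nitrogen a poorer donor. The forecaster judged carbon monoxide a weak nucleophile and a poor acceptor in the absence of a metal, and it expected the three-centre arrangement to force awkward angles. The forecaster inferred a barrier of the order found for uncatalysed insertions of carbon monoxide into strong single bonds.

For the geometry, the forecaster reasoned that the attack of C3 on C4 would come first, with N6 swinging over afterwards. The new C3-C4 bond should be somewhat longer than a finished single bond at the transition state, while N6-C3 should be clearly still forming. With both new bonds developed and the old one stretched, the transition state should sit near the middle of the path.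

The height of the step is the first thing to settle. Throughout what follows, energies are given in electronic energy at ωB97M-V/def2-TZVP//B3LYP-D3(BJ)/def2-SVP in the gas phase, unless something else is named, and a barrier is counted from the separated molecules. For this insertion the calculation gives a barrier in electronic energy above the separated molecules at ωB97M-V/def2-TZVP//B3LYP-D3(BJ)/def2-SVP in the gas phase that comes to 64.0 kcal/mol. The blind forecast of 48.0 kcal/mol for the barrier in electronic energy above the separated molecules at ωB97M-V/def2-TZVP//B3LYP-D3(BJ)/def2-SVP in the gas phase was 16.0 kcal/mol too low.

The geometry of the saddle point comes next, bond by bond. The optimised structure has C3-C4 at 1.56 Å at the transition state, beside C3-C4 at 1.54 Å at the product end of the path. The blind forecast of 1.72 Å for C3-C4 at the transition state was 0.16 Å too long. The other new bond shows N6-C3 at 1.78 Å, beside N6-C3 at 1.38 Å at the product end of the path. The blind forecast of 1.95 Å for N6-C3 at the transition state was 0.17 Å too long. The bond that breaks starts from N6-C4 at 1.37 Å at the reactant end of the path and reaches N6-C4 at 1.71 Å at the transition state.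

Bond orders and charges offer a second view of the same saddle point. Charges are IAO charges and bond orders are Wiberg bond orders in the IAO basis, at B3LYP-D3(BJ)/def2-SVP. The computed structure carries a C3-C4 bond order of 0.81 at the transition state, an N6-C3 bond order of 0.52 and an N6-C4 bond order of 0.57. The carbon-oxygen bond of partner A stands with a C3-O2 bond order of 2.14. Charge passes between the two molecules as well: partner A has given up 0.15 e of charge at the transition state, and partner B has taken up 0.15 e of charge at the transition state. Atom by atom, the calculation has C3 with a charge of 0.18 e at the reactant end of the path and C3 with a charge of 0.38 e at the transition state. The formyl carbon shows up as C4 with a charge of 0.31 e at the reactant end of the path and C4 with a charge of 0.24 e at the transition state.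

There remains the position of the saddle point along the path. C3-C4 has made 91% of its change in bond order, while N6-C3 has made 45% of its change in bond order. For the bond that breaks, N6-C4 has made 52% of its change in bond order. On average the three forming and breaking bonds stand at 62% of their change in bond order. The blind forecast that the transition state would be central does not hold: the transition state is late.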